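Two new bonds have to be made in `C/[N+:1]([O-:4])=[CH:3]/C#N.CS(=O)(=O)[C:8]#[N:5]>>CS(=O)(=O)[C:8]1=[N:5][C@@H:3](C#N)[N:1](C)[O:4]1`: C3-N5 and O4-C8. The step drawn here, read from left to right, is a 1,3-dipolar cycloaddition of a nitrone to a nitrile. On the left, O4, N1 and C3 make up a three-atom unit, with a methyl group on N1 and a cyano group on C3. N5 and C8 are the two atoms of a triple bond, and C8 carries the methylsulfonyl group. Nothing has to break outright: C3-N1 drops to a single bond, and N5-C8, drawn triple on the left, is drawn double on the right. The product `CN1OC(S(C)(=O)=O)=N[C@H]1C#N` contains a five-membered ring.

How high is the barrier to this step? From which starting point is that height counted, and how far does it move when the energy is taken at another level or in a solvent continuum? Where does the step end?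

Before any height can be quoted, a convention is needed: energies are given in electronic energy at ωB97M-V/def2-TZVP//B3LYP-D3(BJ)/def2-SVP in the gas phase, unless something else is named, and a barrier is counted from the separated molecules. The saddle point of the step carries a 10.2 kcal/mol barrier in electronic energy above the separated molecules at ωB97M-V/def2-TZVP//B3LYP-D3(BJ)/def2-SVP in the gas phase.

The two partners also form a complex at the reactant end of the path, and this minimum offers a second place to begin the count. Measured from there, the same saddle point carries a 19.8 kcal/mol barrier in electronic energy above the complex of the two partners at ωB97M-V/def2-TZVP//B3LYP-D3(BJ)/def2-SVP in the gas phase. How far apart do the two zeros lie at the level of the geometry? Counted from the complex of the two partners the barrier in electronic energy at B3LYP-D3(BJ)/def2-SVP in the gas phase is 13.4 kcal/mol higher than counted from the separated molecules. Keep basis-set superposition in mind: with a double-zeta basis, partners that sit close use each other's basis functions, so the complex and the saddle point both come out a few kcal/mol too low relative to the separated molecules.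

The level used for the energy is a separate matter from the starting point. Only the energy changes in this comparison, and the geometries stay in place. The barrier in electronic energy above the separated molecules in the gas phase, always with the saddle point and the minima on both sides as optimised at B3LYP-D3(BJ)/def2-SVP, comes to 6.2 kcal/mol at B3LYP-D3(BJ)/def2-SVP, 5.7 kcal/mol at M06-2X/6-31G(d), 4.4 kcal/mol at PBE0-D3(BJ)/def2-SVP, 9.1 kcal/mol at PBE0-D3(BJ)/def2-TZVP and 10.2 kcal/mol at ωB97M-V/def2-TZVP.

Each entry can be held against the level of the geometry itself. Going from B3LYP-D3(BJ)/def2-SVP to M06-2X/6-31G(d)//B3LYP-D3(BJ)/def2-SVP, in electronic energy in the gas phase, moves the barrier, counted from the separated molecules, by 0.5 kcal/mol, which counts as about the same. Next along the row, going from B3LYP-D3(BJ)/def2-SVP to PBE0-D3(BJ)/def2-SVP//B3LYP-D3(BJ)/def2-SVP, in electronic energy in the gas phase, lowers the barrier, counted from the separated molecules, by 1.8 kcal/mol. Likewise, going from B3LYP-D3(BJ)/def2-SVP to PBE0-D3(BJ)/def2-TZVP//B3LYP-D3(BJ)/def2-SVP, in electronic energy in the gas phase, raises the barrier, counted from the separated molecules, by 2.9 kcal/mol.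

So far the molecules stand in isolation. Two solvents enter last, each in two continuum models. Going from the gas phase to a conductor-like polarizable continuum model of acetonitrile at B3LYP-D3(BJ)/def2-SVP, in electronic energy, raises the barrier, counted from the separated molecules, by 4.5 kcal/mol, and going from the gas phase to the SMD (solvation model based on density) continuum model of acetonitrile at B3LYP-D3(BJ)/def2-SVP, in electronic energy, raises the barrier, counted from the separated molecules, by 3.1 kcal/mol. For the second solvent, going from the gas phase to a conductor-like polarizable continuum model of toluene at B3LYP-D3(BJ)/def2-SVP, in electronic energy, raises the barrier, counted from the separated molecules, by 2.4 kcal/mol, and going from the gas phase to the SMD (solvation model based on density) continuum model of toluene at B3LYP-D3(BJ)/def2-SVP, in electronic energy, raises the barrier, counted from the separated molecules, by 1.8 kcal/mol.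

Where does the step lead? The step has a reaction energy in electronic energy between the minima at the two ends of the path at B3LYP-D3(BJ)/def2-SVP in the gas phase that comes to -11.2 kcal/mol. The same step has a reaction energy in electronic energy between the minima at the two ends of the path at ωB97M-V/def2-TZVP//B3LYP-D3(BJ)/def2-SVP in the gas phase that comes to -17.6 kcal/mol.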